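Student: If I see only the structures of `C=[CH:1][C:2](=O)[O:9][C:5](=O)CN>>C=[CH:1][C:5](=O)CN.O=[C:2]=[O:9]`, how high a barrier and what kind of saddle point am I looking at?

Tutor: Let us take it as a forecaster did who had the structures and nothing from the calculation. The forecaster pictured the vinyl carbon shifting from one carbonyl carbon of the anhydride to the other, with carbon dioxide expelled in the same event. It reasoned that a ring of four reacting atoms would give poor orbital overlap. It reasoned further that a carbon-carbon bond would have to be cleaved with scant compensation until the new bond had developed. On the other side of the ledger, the forecaster thought the pi system of the vinyl group could stabilise a bridging carbon, and it thought the carbonyl oxygen would make the accepting carbon electrophilic enough. The forecaster judged carbon dioxide a very good leaving fragment, so that the transition state would be central. Two bonds breaking against one forming should still cost much energy, the forecaster concluded. For the geometry, it expected the new carbon-carbon bond to remain clearly stretched beyond a normal single bond, and it expected the carbon-oxygen bond of the anhydride to be elongated from its ester value.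

Now read the drawing yourself. The reactant is `C=[CH:1][C:2](=O)[O:9][C:5](=O)CN`. C1 is the vinyl carbon, bonded to the carbonyl carbon C2. O9 is the bridging oxygen between C2 and C5, and C5 carries its own carbonyl oxygen and the aminomethyl group. Between reactant and products, C5-C1 forms, C2-C1 breaks and C5-O9 breaks. C1, C2, O9 and C5 make up the ring of four atoms. The products are `C=CC(=O)CN` and `O=C=O`.

What does the ring look like at the saddle point? The calculation gives 1.84 Å for C5-C1 and 1.71 Å for C2-C1 and 2.00 Å for C5-O9 at the transition state. A word on terms comes next: by bond order is meant the Wiberg bond order in the IAO basis, by charge the IAO charge, at B3LYP-D3(BJ)/def2-SVP on the data set's geometries. On how far each bond has come: C5-C1 stands at 49% of its change in bond order at the transition state, and C2-C1 stands at 37% of its change in bond order. For the third bond, C5-O9 stands at 73% of its change in bond order. The calculation also finds that on average the three forming and breaking bonds stand at 53% of their change in bond order. The bond that stays inside carbon dioxide appears as C2-O9 with a bond order of 1.43.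

Then the energies, and a convention for them: barriers are counted from the reactant as the data set optimised it on its own; unless something else is named they are given in electronic energy, in the gas phase, at B3LYP-D3/TZVP. The energies are the RGD1 data set's own, at B3LYP-D3/TZVP; the set assigned the saddle point to this reaction with a trained classifier and reports no path followed from it at a DFT level; bond orders and charges are ours, at B3LYP-D3(BJ)/def2-SVP on the data set's geometries. The calculation gives a 55.9 kcal/mol barrier in electronic energy at B3LYP-D3/TZVP in the gas phase (above the reactant as the data set optimised it on its own). For the two sides it gives a reaction energy of -9.1 kcal/mol in electronic energy at B3LYP-D3/TZVP in the gas phase (between the molecules of the two sides, each as the data set optimised it on its own). The back reaction has a reverse barrier of 65.0 kcal/mol in electronic energy at B3LYP-D3/TZVP in the gas phase (above the separate products, each as the data set optimised it on its own).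

Now the verdicts, item by item. On the height: the blind forecast of 52.0 kcal/mol for the barrier in electronic energy at B3LYP-D3/TZVP in the gas phase (above the reactant as the data set optimised it on its own) came out 3.9 kcal/mol too low. On the character of the saddle point: the blind forecast that the transition state would be central holds: this is a central transition state. On the new carbon-carbon bond: the blind forecast of 2.05 Å for C5-C1 at the transition state came out 0.21 Å too long. On the anhydride carbon-oxygen bond: the forecast of 1.85 Å for C5-O9 came out 0.15 Å too short, which counts as a hit.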